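In `O=[CH:5][CH2:8][C:1](=[O:3])[NH2:2]>>[O:3]=[C:1]=[CH2:8].O=[CH:5][NH2:2]`, N2-C5 forms, C8-C5 breaks and C1-N2 breaks. The class of this step gathers steps that start from one molecule, drawn from two public data sets and recomputed alike, in each of which, as here, a carbon-nitrogen bond forms, a carbon-carbon bond breaks, a carbon-nitrogen bond breaks and a carbon-carbon single bond becomes a double bond. Membership goes by the changing bonds and by which of them share an atom, not by what else the molecule bears; the largest member has 10 non-hydrogen atoms. The reactant is an open chain holding an aldehyde group and a primary amide group, linked by one methylene carbon. C5 is the aldehyde carbon, bearing one hydrogen and a doubly bonded oxygen. C8 is the methylene carbon, bearing two hydrogens and joined to both C5 and C1. C1 is the amide carbon, doubly bonded to O3 and singly bonded to N2, and N2 carries two hydrogens. In the chain, N2 and C5 are separated by C1 and C8, and they share no bond in the reactant. The new N2-C5 bond joins these two atoms. C8-C5 breaks, which detaches the aldehyde carbon from the methylene carbon, and C1-N2 breaks, which detaches the amino group from the amide carbon. At the saddle point, C1, N2, C5 and C8 form a ring of four atoms, and O3 lies outside it. The single molecule yields two: ketene, in which C8-C1 rises to a double bond, so that C1 bears two double bonds, and formamide, in which C5 now bears the amino group in place of C8. Both barriers are electronic energies in the gas phase, counted from the minimum at the reactant end of the path, on geometries from B3LYP-D3(BJ)/def2-SVP. 60.7 kcal/mol at B3LYP/def2-SVP, 59.9 kcal/mol at B3LYP-D3(BJ)/def2-SVP: this step's barrier moves by -0.8 kcal/mol between the two. Eight of ten of the 419 steps of its class computed alike show a move between -1.5 kcal/mol and +0.1 kcal/mol, with a median of -0.5 kcal/mol: this step lies inside that span. A small median move, -0.5 kcal/mol: the allowance is what to mind; for a next step of this class computed alike, add the class's median to its barrier at B3LYP/def2-SVP and allow 1.0 kcal/mol either way for the barrier at B3LYP-D3(BJ)/def2-SVP: it held in eight of ten or more of these steps. With nothing added this step's barriers at B3LYP/def2-SVP and at B3LYP-D3(BJ)/def2-SVP lie 0.8 kcal/mol apart; the sum with the median, 60.2 kcal/mol, is 0.3 kcal/mol off, within the allowance. This step is itself among the 419 steps counted.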